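`C/[CH:3]=[CH:9]/[CH:8]=[CH2:1].O=C/[CH:2]=[CH:7]/C(F)(F)F`

What happens to this ring closure when the group on C3 of the diene is changed?

The single change sits on C3: the diene `[CH2:1]=[CH:8]/[CH:9]=[CH:3]/C` carries a methyl group there, and the diene `C=C/C=C/[N+](=O)[O-]` carries a nitro group. Nothing else differs. Both dienes meet the same partner, `O=C/[CH:2]=[CH:7]/C(F)(F)F`, which has an aldehyde group on C2 and a trifluoromethyl group on C7.

Now read the bonds off the drawing. C3 is one end of the diene, and C1 is the other. C3-C2 forms at one end and C1-C7 forms at the other, and a ring of six atoms closes. C8-C9 rises to a double bond, while C1-C8, C9-C3 and C7-C2 each drop to a single bond. The changed group therefore stands directly on an atom that gains a bond.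

That leaves several open questions. How high is the barrier with each group? Does the new bond at C3 differ between the two members? Does the new bond at the other end of the diene differ as well? What happens to the charges on the reacting carbons, and where does the step end?

Take the energy question now. For the numbers, what follows is electronic energy at ωB97M-V/def2-TZVP on geometries from B3LYP-D3(BJ)/def2-SVP in the gas phase wherever nothing else is named, with each barrier counted from the separated molecules. The members are compared by their exo transition states, and the endo ones are left out. From the methyl member to the nitro member the barrier in electronic energy above the separated molecules at ωB97M-V/def2-TZVP//B3LYP-D3(BJ)/def2-SVP in the gas phase goes up by 1.8 kcal/mol, from 13.5 kcal/mol to 15.3 kcal/mol.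

Next come the transition states, one bond at a time. The group stands on C3, and the bond to ask about now is C3-C2. C3-C2 at the transition state of the methyl member, 2.60 Å, is longer than that bond at the transition state of the nitro member, 2.46 Å. At the other end of the diene, the bond to inspect is C1-C7. C1-C7 at the transition state of the methyl member, 2.06 Å, is shorter than that bond at the transition state of the nitro member, 2.11 Å.

For progress and charge, the bond orders are of Wiberg's kind, in the IAO basis and the charges are IAO charges, at B3LYP-D3(BJ)/def2-SVP. Which of the two new bonds has come further in each member? C1-C7 is further along than C3-C2 at the transition state of the methyl member, and C1-C7 is further along than C3-C2 at the transition state of the nitro member. As for the position on the path, the transition state is early in both members.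

Turn now to the charges on the reacting carbons. The charge on C1 at the transition state of the nitro member, -0.22 e, is more positive than that at the transition state of the methyl member, -0.25 e, and the charge on C2 at the transition state of the methyl member, -0.22 e, is more negative than that at the transition state of the nitro member, -0.18 e. On the other two ring-forming carbons, the two members are about the same in the charge on C3 and the charge on C7, all at the transition state.

Where does the step end? The reaction energy in electronic energy between the separate, relaxed molecules of the two sides at ωB97M-V/def2-TZVP//B3LYP-D3(BJ)/def2-SVP in the gas phase for the nitro member, -48.4 kcal/mol, is lower than that for the methyl member, -47.0 kcal/mol.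

For a second view of the barrier, the barrier in electronic energy above the separated molecules at B3LYP-D3(BJ)/def2-SVP in the gas phase for the nitro member, 7.3 kcal/mol, is higher than that for the methyl member, 5.6 kcal/mol.

Does the C3-C2 distance at the transition state go along with the barrier?

In this pair the lower barrier in electronic energy above the separated molecules at ωB97M-V/def2-TZVP//B3LYP-D3(BJ)/def2-SVP in the gas phase goes with the longer C3-C2 distance at the transition state.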